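On seeing the two structures, the forecaster thought of a thermal ring contraction. What is drawn: the reactant `[H]/N=[C:5]1/[N:3]=[CH:9]N=[C:2]1C` is a five-membered ring made of C5, N3, C9, a ring nitrogen and C2, with a methyl group on C2 and an exocyclic imino group on C5. The product `C[C:2]1=N[C@H:9]1[N:3]=[C:5]=N` keeps C2, C9 and that ring nitrogen as a three-membered ring. N3, C5 and the old imino nitrogen now hang from C9 as a cumulated chain. On the way C2-C9 forms and C5-C2 breaks.

The forecaster pictured C2 sliding from C5 over to C9 across the ring. It reasoned that the reactant is a conjugated, delocalised ring and that the product gives this up for a small ring and a cumulene. The step should therefore cost electronic energy. The forecaster judged that the methyl group would give the migrating carbon only weak support. It thought the imino group on C5 would help the departing fragment, since that group ends up inside the cumulene, but it assumed that this help would not cancel the price of opening a conjugated ring. From this the forecaster expected a high barrier.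

On the geometry, the forecaster argued that a product lying above the reactant should pull the saddle point toward the product side. It expected the transition state to carry much of the cost of the small ring already. The new carbon-carbon contact should then be close to bonding distance, and the old one should be stretched and largely gone. A late saddle point was what the forecaster concluded.

Now the calculation, geometry to start with. The reacting atoms C2, C5, N3 and C9 form a ring of four atoms at the saddle point. For reference, the optimised end points have C5-C2 measuring 1.52 Å at the reactant end of the path and C2-C9 measuring 1.45 Å at the product end of the path. For the closing contact the saddle point has C2-C9 measuring 1.93 Å at the transition state. Verdict on that distance: the forecast of 1.85 Å for C2-C9 was 0.08 Å too short, which counts as a hit. The opening bond is next, and the optimised structure shows C5-C2 measuring 2.56 Å. The forecast of 2.10 Å for C5-C2 was 0.46 Å too short.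

A note on conventions before any bond order: bond orders are Wiberg bond orders in the IAO basis and charges are IAO charges, at B3LYP-D3(BJ)/def2-SVP. The two main bonds come out with a C2-C9 bond order of 0.46 at the transition state and a C5-C2 bond order of 0.13. The flanking bonds to N3 show a C5-N3 bond order of 1.66 and a C9-N3 bond order of 1.24. As shares of the whole change, C2-C9 has made 47% of its change in bond order, while C5-C2 has made 88% of its change in bond order. For the sequence, along the path C5-C2 changes before C2-C9, and the path has a single stage. The saddle point has a single imaginary frequency of 667i cm-1, and within that mode C2-C9 makes up 75% of the stretching of the two forming and breaking bonds in the imaginary mode. The charges on the migrating carbon are worth writing down as a pair: a charge of 0.14 e on C2 at the reactant end of the path and a charge of -0.05 e on C2 at the transition state. The same pair for the carbon it leaves: a charge of 0.22 e on C5 at the reactant end of the path and a charge of 0.36 e on C5 at the transition state. Pooling the two main bonds, on average the two forming and breaking bonds stand at 68% of their change in bond order. Where the saddle point sits on the path: the blind forecast that the transition state would be late holds: the saddle point is late.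

Energies come at the end of these notes. Convention: energies are given in electronic energy at ωB97M-V/def2-TZVP//B3LYP-D3(BJ)/def2-SVP in the gas phase, unless something else is named, and a barrier is counted from the minimum at the reactant end of the path. Between the end points the calculation finds a 30.8 kcal/mol reaction energy in electronic energy between the minima at the two ends of the path at ωB97M-V/def2-TZVP//B3LYP-D3(BJ)/def2-SVP in the gas phase. The climb to the saddle point is a barrier in electronic energy above the minimum at the reactant end of the path at ωB97M-V/def2-TZVP//B3LYP-D3(BJ)/def2-SVP in the gas phase that comes to 81.9 kcal/mol. Set against this number, the blind forecast of 42.0 kcal/mol for the barrier in electronic energy above the minimum at the reactant end of the path at ωB97M-V/def2-TZVP//B3LYP-D3(BJ)/def2-SVP in the gas phase was 39.9 kcal/mol too low.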